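The ring of reacting atoms at the saddle point has four members, and they come from this reaction: `C[C:7](C)(C[CH3:1])[OH:5]>>C[C:7]1(C)C[CH2:1]1.[OH2:5]`. This step is classed by the bonds that change in it: a carbon-carbon bond forms, a hydrogen-oxygen bond forms, a carbon-hydrogen bond breaks and a carbon-oxygen bond breaks; the other members are steps that start from one molecule, taken from two public data sets and computed anew, that share this pattern. For the class it counts which bonds change and which of them share an atom, nothing else in the molecule; no member has more than 10 non-hydrogen atoms.

What is the starting molecule? `[CH3:1]C[C:7](C)(C)[OH:5]` is a tertiary alcohol of five carbons. C7 is the carbon that bears the hydroxyl oxygen O5, and it also carries two methyl groups and an ethyl group.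

Where do the other reacting atoms sit? C1 is the terminal methyl carbon of that ethyl group, and H1 is one of its three hydrogens. The methylene carbon of the ethyl group stands between C1 and C7, and these two share no bond in the reactant. O5 carries one hydrogen of its own, apart from the bond to C7.

Which atoms make up the ring of the saddle point? They are C1, H1, O5 and C7.

Which bonds change among them? C1-H1 breaks and O5-H1 forms. C7-O5 breaks and C1-C7 forms.

What is new in the products? In `C[C:7]1(C)C[CH2:1]1`, C1-C7 closes a ring of three carbons with the methylene carbon. C7 now bears two methyl groups and two ring carbons, and C1 is a methylene with two hydrogens. The other product, `[OH2:5]`, is water, made of O5, its own hydrogen and H1.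

The two barriers told here count from the minimum at the reactant end of the path; in this class one molecule passes through the saddle point; all at B3LYP-D3(BJ)/def2-SVP in the gas phase, the geometries and harmonic frequencies too. No vibration is ever at rest; what all of them keep at absolute zero is the zero-point energy, and its change enters the barrier. This step's barrier is 93.5 kcal/mol in electronic energy and 87.0 kcal/mol with zero-point energy: a correction of -6.5 kcal/mol. 34 steps counted for the class: a median correction of -5.5 kcal/mol, four in five between -6.7 kcal/mol and -3.9 kcal/mol; this step's correction lies inside that range. An estimate for a further step of the class: its electronic barrier with 5.5 kcal/mol taken off, give or take 1.6 kcal/mol; at least four counted steps in five bear that out. Here: 93.5 kcal/mol less 5.5 kcal/mol leaves 88.0 kcal/mol, against 87.0 kcal/mol computed: 1.0 kcal/mol apart, inside the margin.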